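Which groups sit on the reacting atoms? In `[CH2:3]=[C:4]([CH2:5][O:8][C:2]#[N:1])C(C)(C)C`, C4 carries a tert-butyl group and is double-bonded to C3, a methylene end. C4 is also joined to C5, a second methylene, which holds O8. O8 bears the cyano group, with C2 attached to O8 and triple-bonded to N1.

Which bonds must change on the way to `[CH2:5]=[C:4]([CH2:3][N:1]=[C:2]=[O:8])C(C)(C)C`? N1-C3 forms and O8-C5 breaks. C4-C5 rises to a double bond, and C4-C3 drops to a single bond. C2-O8 rises to a double bond, and N1-C2 drops to a double bond. At the transition state, the reacting atoms form a ring of six atoms.

What should this exchange be worth? The forecaster judged the cyanate a high-energy isomer of the isocyanate. It reasoned that nitrogen would gain a sturdier sigma bond than oxygen would give up, and that the step should be strongly downhill.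

What should stand in the way? The forecaster reasoned that well-matched termini, a weak breaking bond and a strong forming bond should ease the barrier. It thought that the tert-butyl group on C4 would press on the compact ring and raise the barrier without changing its character.

How high is the barrier, then? What follows is electronic energy at ωB97M-V/def2-TZVP on geometries from B3LYP-D3(BJ)/def2-SVP in the gas phase wherever nothing else is named, with each barrier counted from the reactant at its lowest located minimum. The calculation finds a barrier in electronic energy above the reactant at its lowest located minimum at ωB97M-V/def2-TZVP//B3LYP-D3(BJ)/def2-SVP in the gas phase that comes to 19.1 kcal/mol. The blind forecast of 23.0 kcal/mol for the barrier in electronic energy above the reactant at its lowest located minimum at ωB97M-V/def2-TZVP//B3LYP-D3(BJ)/def2-SVP in the gas phase lies 3.9 kcal/mol over the calculated value.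

And where does the step end? The passage from `C=C(COC#N)C(C)(C)C` to `C=C(CN=C=O)C(C)(C)C` carries a -25.9 kcal/mol reaction energy in electronic energy between the separate, relaxed molecules of the two sides at ωB97M-V/def2-TZVP//B3LYP-D3(BJ)/def2-SVP in the gas phase. As for the overall energy change, the blind forecast of -27.0 kcal/mol for the reaction energy in electronic energy between the separate, relaxed molecules of the two sides at ωB97M-V/def2-TZVP//B3LYP-D3(BJ)/def2-SVP in the gas phase lies 1.1 kcal/mol under the calculated value and counts as a hit.

What happens to the barrier when the structures stay and the method changes? Keeping the structures of the saddle point and of the minima on both sides as B3LYP-D3(BJ)/def2-SVP gave them, the barrier in electronic energy above the reactant at its lowest located minimum in the gas phase is 14.9 kcal/mol at B3LYP-D3(BJ)/def2-SVP, 15.8 kcal/mol at B3LYP/6-31G(d), 16.0 kcal/mol at PBE0-D3(BJ)/def2-TZVP and 19.1 kcal/mol at ωB97M-V/def2-TZVP.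

How does each method compare with the one that supplied the geometries? Taking the first comparison, set against B3LYP-D3(BJ)/def2-SVP, B3LYP/6-31G(d)//B3LYP-D3(BJ)/def2-SVP moves the barrier, counted from the reactant at its lowest located minimum, by 0.9 kcal/mol, which counts as about the same, both in electronic energy in the gas phase. Next, set against B3LYP-D3(BJ)/def2-SVP, PBE0-D3(BJ)/def2-TZVP//B3LYP-D3(BJ)/def2-SVP raises the barrier, counted from the reactant at its lowest located minimum, by 1.1 kcal/mol, both in electronic energy in the gas phase.

What does a surrounding medium do? Two solvents remain, each treated with two continuum models. Going from the gas phase to a conductor-like polarizable continuum model of toluene at B3LYP-D3(BJ)/def2-SVP, in electronic energy, moves the barrier, counted from the reactant at its lowest located minimum, by 0.6 kcal/mol, which counts as about the same. With the second model of that solvent, going from the gas phase to the SMD (solvation model based on density) continuum model of toluene at B3LYP-D3(BJ)/def2-SVP, in electronic energy, lowers the barrier, counted from the reactant at its lowest located minimum, by 1.1 kcal/mol. The other solvent comes next, and going from the gas phase to a conductor-like polarizable continuum model of acetonitrile at B3LYP-D3(BJ)/def2-SVP, in electronic energy, lowers the barrier, counted from the reactant at its lowest located minimum, by 1.1 kcal/mol. Its second model completes the set: going from the gas phase to the SMD (solvation model based on density) continuum model of acetonitrile at B3LYP-D3(BJ)/def2-SVP, in electronic energy, lowers the barrier, counted from the reactant at its lowest located minimum, by 1.8 kcal/mol.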